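Student: If somebody sees only the drawn structures of this allyl shift, how high a barrier and what kind of transition state can they call, and how does the calculation answer?

Let us begin with what the forecaster had in hand. It saw the reactant `[CH2:10]=[CH:3][CH2:11][O:6][c:9]1cc[cH:4][cH:1][c:5]1C(=O)OC` and the product `C=CC[C@]1(C(=O)OC)C=CC=CC1=O`, the list of bonds that change, the chair shape of the path, and the method and medium. It saw no energy, no distance and no bond order from the calculation.

The drawn structures already say a good deal. In the reactant, O6 sits on ring carbon C9 and carries the allyl chain through C11. The neighbouring ring carbon C5 bears the ester group. In the product the chain is attached to C5 through its other end, C10, and O6 is a ketone oxygen. So C5-C10 forms and O6-C11 breaks. Six atoms, C5, C9, O6, C11, C3 and C10, make up the ring at the transition state. In the product C5 carries four carbon neighbours and no hydrogen.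

From here the forecaster reasoned toward the barrier. It reasoned that the ring would give up its aromatic stabilisation in this step, and that the product could not win it back by shedding a proton from C5. The forecaster thought the ester group would do nothing to ease the shift. It therefore expected a barrier on the upper side for this class of rearrangement.

For the geometry, the forecaster reasoned that the breaking carbon-oxygen bond should be the tighter of the two contacts, since the oxygen would be taking on ketone character. The forming carbon-carbon bond was expected to be the more stretched one. The forecaster judged that making and breaking would both stand near the middle of their course, so it expected a central transition state.

Now to the optimised saddle point, starting with geometry. It is characterised by a single imaginary frequency of 322i cm-1. The new carbon-carbon contact shows a C5-C10 distance of 2.22 Å at the transition state, against a C5-C10 distance of 1.57 Å at the product end of the path. On this contact, the blind forecast of 2.20 Å for C5-C10 at the transition state is 0.02 Å shorter than the calculated value and counts as a hit. The ether bond starts from an O6-C11 distance of 1.42 Å at the reactant end of the path and is found with an O6-C11 distance of 2.21 Å at the transition state. The forecast of 1.98 Å for O6-C11 is 0.23 Å shorter than the calculated value.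

Distances are one measure of how far a bond has travelled; bond orders are another. A word on definitions is needed here: charges are IAO charges and bond orders are Wiberg bond orders in the IAO basis, at B3LYP-D3(BJ)/def2-SVP. The saddle point carries a bond order of 0.35 for C5-C10 at the transition state and a bond order of 0.24 for O6-C11. In terms of progress, C5-C10 has covered 38% of the way to its product bond order, while O6-C11 has covered 75% of the way to its product bond order. Breaking has thus gone further than the forecaster expected when it put both bonds near the middle of their course. The oxygen can be followed as well: the calculation has O6 with a charge of -0.31 e at the reactant end of the path and O6 with a charge of -0.43 e at the transition state. For the pair of bonds as a whole, the two forming and breaking bonds have made 56% of their change in bond order on average. As to where the saddle point lies on the path, the blind forecast that the transition state would be central holds: this is a central transition state.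

What remains is the energy, and for that a convention must be fixed: unless something else is named, an energy here is an electronic energy at PBE0-D3(BJ)/def2-TZVP on geometries from B3LYP-D3(BJ)/def2-SVP in the gas phase, and a barrier is counted from the reactant at its lowest located minimum. The product side is reached with a reaction energy in electronic energy between the separate, relaxed molecules of the two sides at PBE0-D3(BJ)/def2-TZVP//B3LYP-D3(BJ)/def2-SVP in the gas phase that comes to 13.5 kcal/mol. The climb to the chair saddle point comes out as a barrier of 36.5 kcal/mol in electronic energy above the reactant at its lowest located minimum at PBE0-D3(BJ)/def2-TZVP//B3LYP-D3(BJ)/def2-SVP in the gas phase. For the height of that climb, the blind forecast of 33.0 kcal/mol for the barrier in electronic energy above the reactant at its lowest located minimum at PBE0-D3(BJ)/def2-TZVP//B3LYP-D3(BJ)/def2-SVP in the gas phase lies 3.5 kcal/mol under the calculated value.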